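Which bonds change, and between which named atoms, in the step `C[Se@:3](=[O:7])[CH2:1][CH:4]1CCCC1>>C[Se:3][OH:7].C1CC[C:4](=[CH2:1])C1`? As drawn, from left to right, this step is a selenoxide syn elimination. In the reactant `C[Se@:3](=[O:7])[CH2:1][CH:4]1CCCC1`, Se3 carries a methyl group, the doubly bonded oxygen O7 and the methylene carbon C1, and it is a stereocentre as drawn. C1 is joined to C4, a ring carbon of a cyclopentane that also bears H4. H4 passes from C4 to O7: the H4-O7 bond forms and the H4-C4 bond breaks. The C1-Se3 bond breaks as well, which gives two product molecules. One is `C[Se:3][OH:7]`, where O7 and H4 make up a hydroxyl group on Se3, and Se3-O7 drops to a single bond. The other is methylenecyclopentane, `[CH2:1]=[C:4]1CCCC1`, in which C4-C1 rises to a double bond. At the saddle point the reacting atoms form a ring of five atoms. The structures are the gas-phase ones throughout, and a solvent model is laid on them in single-point calculations; one level serves throughout, B3LYP-D3(BJ)/def2-SVP, and the energies are electronic; a barrier is counted from the reactant at its lowest located minimum. For this step the calculation gives a barrier of 18.8 kcal/mol in the gas phase and of 21.8 kcal/mol in a conductor-like polarizable continuum model of acetonitrile: the change of medium shifts the barrier by +3.0 kcal/mol. Among the steps counted for the class, 134 in all, the shift of the barrier has +2.1 kcal/mol as its median and +0.8 kcal/mol to +3.0 kcal/mol as the span of eight in ten; this step is one of the counted; it lies at the upper edge of that span. When a further step of the class is taken up, its barrier in the gas phase plus 2.1 kcal/mol stands for the one in the conductor-like model of acetonitrile; the margin that goes with the estimate is 1.3 kcal/mol, the span's greatest distance from the median; such a margin leaves the continuum model's own error aside; more than half of the median shift is margin here (1.3 kcal/mol of 2.1 kcal/mol): the direction carries to a further step, the size much less so. With this step's own numbers the rule reads 18.8 kcal/mol plus 2.1 kcal/mol, or 20.9 kcal/mol, beside 21.8 kcal/mol computed in the conductor-like model of acetonitrile, so that 0.9 kcal/mol lies between the two, inside the margin; had nothing been added, 3.0 kcal/mol would lie between the two. This step's gas-phase barrier is better taken from ωB97M-V/def2-TZVP, which on the same geometries gives 26.6 kcal/mol.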